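How high is the barrier of this step, and what does "the barrier" mean when one saddle point can be quoted as several numbers?

Start with what sits on the reacting atoms in `CC(C)[O-:1].C[S:8](=O)(=O)[N:3]1C[CH2:4]1>>CC(C)[O:1][CH2:4]C[N-:3][S:8](C)(=O)=O`. O1 is the negatively charged oxygen of isopropoxide. The second reactant holds a three-membered ring of one nitrogen and two carbons. N3 is that ring nitrogen, and it bears the methanesulfonyl group through S8. C4 is one of the ring carbons, a methylene with no substituent of its own. The step drawn here, read from left to right, is a ring opening of an aziridine by an anionic nucleophile. O1-C4 forms and C4-N3 breaks in the same step, and N3 ends as the charged atom of an open chain.

What might one estimate from these structures alone? The forecaster reasoned that the sulfonyl group would spread the developing negative charge on N3 over its two oxygens. It reasoned that this would make the nitrogen a far better leaving group and would ease the transition state. It expected an open approach at the unsubstituted C4, with some hindrance from the secondary alkoxide. The forecaster thought that the medium would stabilise the localised alkoxide charge in the reactants and raise the barrier.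

For the energy of the whole step, opening the three-membered ring should release a good deal of energy. The forecaster argued that moving the charge from a localised oxygen to a sulfonamide nitrogen would be a further downhill exchange. It expected a strong carbon-oxygen bond to replace a weaker carbon-nitrogen bond. The forecaster concluded that these effects should combine into a strongly exothermic step.

Now to the numbers. For the energies in this answer, barriers are counted from the separated molecules; the geometries were optimised in that medium too; unless something else is named they are given in electronic energy, in a conductor-like polarizable continuum model of methanol, at ωB97M-V/def2-TZVP//B3LYP-D3(BJ)/ma-def2-SVP (with p functions on hydrogen). The calculation gives this saddle point a 7.3 kcal/mol barrier in electronic energy above the separated molecules at ωB97M-V/def2-TZVP//B3LYP-D3(BJ)/ma-def2-SVP (with p functions on hydrogen) in a conductor-like polarizable continuum model of methanol. The blind forecast of 15.0 kcal/mol for the barrier in electronic energy above the separated molecules at ωB97M-V/def2-TZVP//B3LYP-D3(BJ)/ma-def2-SVP (with p functions on hydrogen) in a conductor-like polarizable continuum model of methanol came out 7.7 kcal/mol too high.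

That is one starting point of two. From the other, the same saddle point carries a 9.9 kcal/mol barrier in electronic energy above the complex of the two partners at ωB97M-V/def2-TZVP//B3LYP-D3(BJ)/ma-def2-SVP (with p functions on hydrogen) in a conductor-like polarizable continuum model of methanol. How far apart do the two zeros lie? Counted from the complex of the two partners the barrier in electronic energy at B3LYP-D3(BJ)/ma-def2-SVP (with p functions on hydrogen) in a conductor-like polarizable continuum model of methanol is 2.5 kcal/mol higher than counted from the separated molecules. Keep basis-set superposition in mind: with a double-zeta basis, partners that sit close use each other's basis functions, so the complex and the saddle point both come out a few kcal/mol too low relative to the separated molecules.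

The second thing that can change is the method behind the energy, with the structures left exactly as they are. The barrier in electronic energy above the separated molecules in a conductor-like polarizable continuum model of methanol, always with the saddle point and the minima on both sides as optimised at B3LYP-D3(BJ)/ma-def2-SVP (with p functions on hydrogen), comes to 7.8 kcal/mol at B3LYP-D3(BJ)/ma-def2-SVP (with p functions on hydrogen), 9.5 kcal/mol at M06-2X/def2-TZVP, 8.6 kcal/mol at ωB97X-D/def2-TZVP and 7.3 kcal/mol at ωB97M-V/def2-TZVP.

That leaves the place where the step leads, the open-chain anion `CC(C)OCC[N-]S(C)(=O)=O`. The calculation finds a reaction energy in electronic energy between the minima at the two ends of the path at ωB97M-V/def2-TZVP//B3LYP-D3(BJ)/ma-def2-SVP (with p functions on hydrogen) in a conductor-like polarizable continuum model of methanol that comes to -42.5 kcal/mol. Beside it stands a reaction energy in electronic energy between the minima at the two ends of the path at B3LYP-D3(BJ)/ma-def2-SVP (with p functions on hydrogen) in a conductor-like polarizable continuum model of methanol that comes to -40.6 kcal/mol. Another count of the same step is a reaction energy in electronic energy between the separate, relaxed molecules of the two sides at ωB97M-V/def2-TZVP//B3LYP-D3(BJ)/ma-def2-SVP (with p functions on hydrogen) in a conductor-like polarizable continuum model of methanol that comes to -45.6 kcal/mol. The blind forecast of -35.0 kcal/mol for the reaction energy in electronic energy between the separate, relaxed molecules of the two sides at ωB97M-V/def2-TZVP//B3LYP-D3(BJ)/ma-def2-SVP (with p functions on hydrogen) in a conductor-like polarizable continuum model of methanol came out 10.6 kcal/mol too high.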